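Which groups sit on or next to the reacting atoms of `C[C:3](=[CH2:4])[C:6](c1ccc(F)cc1)=[N+:1]=[N-:5]>>C[C:3]1=[C:6](c2ccc(F)cc2)[N:1]=[N:5][CH2:4]1`? You find a fluorophenyl ring on C6, with its fluorine para to C6, and a methyl group on C3, the carbon next to it. C6 also carries the diazo unit, with N1 joined to C6 and N5 at the open end; the formal positive charge stands on N1 and the formal negative charge on N5. C4 is a bare methylene end with two hydrogens, doubly bonded to C3. The step drawn here, read from left to right, is a 1,5-electrocyclisation of a vinyldiazo compound to a 3H-pyrazole. Which bond is new? C4-N5 forms, and it links the two ends of the open chain C4, C3, C6, N1, N5. What becomes of the carbon-carbon double bond of the vinyl unit? C4-C3 drops to a single bond, as does C6-N1, and C3-C6 rises to a double bond. And what do you have in the product, `C[C:3]1=[C:6](c2ccc(F)cc2)[N:1]=[N:5][CH2:4]1`? You have a five-membered ring in which C4 stands as a ring methylene between C3 and N5, and the formal charges on N1 and N5 are gone. Counted from the reactant at its lowest located minimum: electronic energies, gas phase, geometries from B3LYP-D3(BJ)/def2-SVP throughout. +0.9 kcal/mol: by so much this step's barrier moves from B3LYP-D3(BJ)/def2-SVP, 23.8 kcal/mol, to ωB97M-V/def2-TZVP, 24.7 kcal/mol. The class's own record, 65 steps computed alike: a median move of +0.7 kcal/mol, eight of ten from -0.4 kcal/mol to +1.1 kcal/mol: this step lies inside that span. Here the allowance outweighs the class's median move, +0.7 kcal/mol; the barrier at ωB97M-V/def2-TZVP of a next step computed alike is estimated by its barrier at B3LYP-D3(BJ)/def2-SVP with the class's median added, give or take 1.1 kcal/mol: the sum lay that near in eight of ten or more of the steps counted. Taken as it is, this step's barrier at B3LYP-D3(BJ)/def2-SVP misses the one at ωB97M-V/def2-TZVP by 0.9 kcal/mol; the class's median added gives a sum of 24.5 kcal/mol, 0.2 kcal/mol away: within the allowance. None of the 65 steps counted is this step.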